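What barrier does this step have, and how far does that number differ from one level of theory to the next?

Begin with the ring of atoms in which the bonds change, and read it from the reaction as drawn: `C[C:3](=[CH2:5])[C:7](F)=[CH2:8].CC(=O)OC[CH:1]=[O:4]>>CC(=O)OC[C@H:1]1[CH2:8][C:7](F)=[C:3](C)[CH2:5][O:4]1`. At the saddle point the reacting atoms form a ring of six atoms, C1, O4, C5, C3, C7 and C8, and the shape of this transition state is endo. Walk round those atoms on the structures. C1 is the aldehyde carbon; it carries the acetoxymethyl group and is double-bonded to O4. C5 and C8 are the two methylene ends of the other molecule, C3 bears the methyl group, and C7 bears the fluorine. Two bonds form, C8-C1 and C5-O4. C1-O4 drops to a single bond, C8-C7 and C3-C5 each drop to a single bond, and C7-C3 rises to a double bond. As drawn, from left to right, this step is a hetero-Diels-Alder reaction of a diene with a heterodienophile.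

Now the questions. How high does the saddle point stand above the two separated molecules? What is the reaction energy? And how far do those two numbers differ once the energies are taken at other levels? The saddle point and the minima on both sides were optimised at B3LYP-D3(BJ)/def2-SVP, and each other level here is a single point on those geometries. The level is B3LYP-D3(BJ)/def2-SVP in the gas phase, the energies are given in electronic energy and a barrier is counted from the separated molecules, unless something else is named.

For the step as drawn, the calculation gives a 15.9 kcal/mol barrier above the separated molecules, in electronic energy at B3LYP-D3(BJ)/def2-SVP in the gas phase. The two sides of the reaction are separated by a reaction energy of -30.2 kcal/mol between the separate, relaxed molecules of the two sides, in electronic energy at B3LYP-D3(BJ)/def2-SVP in the gas phase.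

Take the single points in turn, starting with the level that keeps the basis set of the optimisation. What do the two numbers come to there? On those geometries the calculation yields a 19.3 kcal/mol barrier above the separated molecules, in electronic energy at ωB97X-D/def2-SVP//B3LYP-D3(BJ)/def2-SVP in the gas phase. Beside it stands a reaction energy of -35.3 kcal/mol between the separate, relaxed molecules of the two sides, in electronic energy at ωB97X-D/def2-SVP//B3LYP-D3(BJ)/def2-SVP in the gas phase. Going from B3LYP-D3(BJ)/def2-SVP to ωB97X-D/def2-SVP//B3LYP-D3(BJ)/def2-SVP, in electronic energy in the gas phase, raises the barrier, counted from the separated molecules, by 3.4 kcal/mol.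

Next, keep that method and change its basis set. What are the numbers now? On the same geometries there now stands a 22.3 kcal/mol barrier above the separated molecules, in electronic energy at ωB97X-D/6-311+G(d,p)//B3LYP-D3(BJ)/def2-SVP in the gas phase. With it comes a reaction energy of -28.3 kcal/mol between the separate, relaxed molecules of the two sides, in electronic energy at ωB97X-D/6-311+G(d,p)//B3LYP-D3(BJ)/def2-SVP in the gas phase. Going from B3LYP-D3(BJ)/def2-SVP to ωB97X-D/6-311+G(d,p)//B3LYP-D3(BJ)/def2-SVP, in electronic energy in the gas phase, raises the barrier, counted from the separated molecules, by 6.4 kcal/mol.

The remaining level differs in method and in basis set alike. What does it give on the same geometries? The answer is a 23.6 kcal/mol barrier above the separated molecules, in electronic energy at M06-2X/def2-TZVP//B3LYP-D3(BJ)/def2-SVP in the gas phase. Its value for the two sides is a reaction energy of -28.3 kcal/mol between the separate, relaxed molecules of the two sides, in electronic energy at M06-2X/def2-TZVP//B3LYP-D3(BJ)/def2-SVP in the gas phase. Going from B3LYP-D3(BJ)/def2-SVP to M06-2X/def2-TZVP//B3LYP-D3(BJ)/def2-SVP, in electronic energy in the gas phase, raises the barrier, counted from the separated molecules, by 7.7 kcal/mol.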